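Begin where nothing has changed yet and take stock of what is drawn. One partner is `COC(=O)[N-:5][N+:9](C)=[CH2:4]`: a methylene carbon, C4, doubly bonded to a positively charged N9, which carries a methyl group and is joined to a negatively charged N5; N5 in turn bears a methyl ester group. The other partner is `CO[C:6]#[C:2]C`: a triple bond between C2, which carries a methyl group, and C6, which carries a methoxy group. The product is `COC(=O)[N:5]1[N:9](C)[CH2:4][C:2](C)=[C:6]1OC`, a five-membered ring.

What has to happen to get there can be read from the drawings. C4-C2 forms and N5-C6 forms. C4-N9 drops to a single bond. The triple bond of the alkyne is drawn as a double bond inside the product ring, and the formal charges on the two nitrogen atoms are gone.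

A list of bonds says nothing about timing or cost. Three things have to be known. Where do the atoms stand at the start of the stretch in which the bonds change, and what has been paid there? How high is the barrier? Do the two new bonds close together or one after the other?

Before any figure can be trusted, its meaning has to be fixed. For the energies, barriers are counted from the complex of the two partners; unless something else is named they are given in electronic energy, in the gas phase, at B3LYP-D3(BJ)/def2-SVP. For the bonding, by bond order is meant the Wiberg bond order in the IAO basis, by charge the IAO charge.

Now look at the two gaps that must close, from the methylene carbon to the methyl-bearing alkyne carbon and from the anionic nitrogen to the methoxy-bearing one. The computed path shows that at 2% of the stretch of the path in which the bonds change the electronic energy at B3LYP-D3(BJ)/def2-SVP in the gas phase is 6.8 kcal/mol above the complex of the two partners, with C4-C2 at 2.58 Å (bond order 0.08), N5-C6 at 2.83 Å (0.04).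

The next thing to know is the height of the top. The calculation gives a barrier in electronic energy above the complex of the two partners at B3LYP-D3(BJ)/def2-SVP in the gas phase that comes to 11.7 kcal/mol. A sceptic asks whether one method alone carries that figure; a single-point energy on the same geometry yields a barrier in electronic energy above the complex of the two partners at ωB97M-V/def2-TZVP//B3LYP-D3(BJ)/def2-SVP in the gas phase that comes to 14.6 kcal/mol.

Beyond the top, the same two contacts are worth a second look, this time on the product side of the path. How does each one stand there, and what is the energy? In the calculation, at 76% of the stretch of the path in which the bonds change the electronic energy at B3LYP-D3(BJ)/def2-SVP in the gas phase is 25.6 kcal/mol below the complex of the two partners, with C4-C2 at 1.54 Å (bond order 0.95), N5-C6 at 1.86 Å (0.67).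

That leaves the question of sequence between the carbon-carbon and the nitrogen-carbon contact. Here the bond orders decide: along the path N5-C6 lags behind C4-C2.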